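Notes to self on the cycloaddition `[CH:8]#[N+:5][O-:4].CC(C)(C)/[CH:3]=[CH:7]/[N+](=O)[O-]>>CC(C)(C)[C@@H:3]1[CH:8]=[N:5][O:4][C@H:7]1[N+](=O)[O-]`. Read the drawn structures to begin with. In `[CH:8]#[N+:5][O-:4]` the carbon C8 carries one hydrogen and is triply bonded to N5, which has the formal positive charge; O4 sits at the other end with the formal negative charge. In `CC(C)(C)/[CH:3]=[CH:7]/[N+](=O)[O-]` the alkene carbon C3 carries the tert-butyl group and C7 carries the nitro group, the two being trans across the double bond. In the product `CC(C)(C)[C@@H:3]1[CH:8]=[N:5][O:4][C@H:7]1[N+](=O)[O-]` C8 is joined to C3 and O4 to C7, so two new bonds close a five-membered ring. C8-C3 forms and O4-C7 forms. C8-N5 drops to a double bond, and C3-C7 drops to a single bond. At the saddle point the reacting atoms form a ring of five atoms.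

Questions I want answered. How high is the barrier at the level that gave the structures? What does each other level give when it is only a single point on those structures? And what is the reaction energy alongside?

Convention for everything below: the level is B3LYP-D3(BJ)/def2-SVP in the gas phase and the energies are given in electronic energy, unless something else is named; a barrier is counted from the separated molecules. For the approach of the two molecules the calculation finds a barrier of 10.3 kcal/mol in electronic energy above the separated molecules at B3LYP-D3(BJ)/def2-SVP in the gas phase. Across the whole step there is a reaction energy in electronic energy between the separate, relaxed molecules of the two sides at B3LYP-D3(BJ)/def2-SVP in the gas phase that comes to -42.2 kcal/mol.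

Now the other levels, going by name. The single points begin with a barrier of 15.9 kcal/mol in electronic energy above the separated molecules at B3LYP/6-31G(d)//B3LYP-D3(BJ)/def2-SVP in the gas phase. As for the shift, set against B3LYP-D3(BJ)/def2-SVP, B3LYP/6-31G(d)//B3LYP-D3(BJ)/def2-SVP raises the barrier, counted from the separated molecules, by 5.6 kcal/mol, both in electronic energy in the gas phase. The next single point comes out with a barrier of 13.1 kcal/mol in electronic energy above the separated molecules at B3LYP-D3(BJ)/def2-TZVP//B3LYP-D3(BJ)/def2-SVP in the gas phase. Here set against B3LYP-D3(BJ)/def2-SVP, B3LYP-D3(BJ)/def2-TZVP//B3LYP-D3(BJ)/def2-SVP raises the barrier, counted from the separated molecules, by 2.8 kcal/mol, both in electronic energy in the gas phase. Its companion number is a reaction energy in electronic energy between the separate, relaxed molecules of the two sides at B3LYP-D3(BJ)/def2-TZVP//B3LYP-D3(BJ)/def2-SVP in the gas phase that comes to -37.7 kcal/mol.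

Then a new name, where I note a barrier of 12.4 kcal/mol in electronic energy above the separated molecules at PBE0-D3(BJ)/def2-TZVP//B3LYP-D3(BJ)/def2-SVP in the gas phase. For the shift, set against B3LYP-D3(BJ)/def2-SVP, PBE0-D3(BJ)/def2-TZVP//B3LYP-D3(BJ)/def2-SVP raises the barrier, counted from the separated molecules, by 2.1 kcal/mol, both in electronic energy in the gas phase. The next level on these structures has a barrier of 15.3 kcal/mol in electronic energy above the separated molecules at ωB97X-D/6-311+G(d,p)//B3LYP-D3(BJ)/def2-SVP in the gas phase. In this case set against B3LYP-D3(BJ)/def2-SVP, ωB97X-D/6-311+G(d,p)//B3LYP-D3(BJ)/def2-SVP raises the barrier, counted from the separated molecules, by 5.0 kcal/mol, both in electronic energy in the gas phase. The remaining entry is a barrier of 15.1 kcal/mol in electronic energy above the separated molecules at M06-2X/6-311+G(d,p)//B3LYP-D3(BJ)/def2-SVP in the gas phase. For it, set against B3LYP-D3(BJ)/def2-SVP, M06-2X/6-311+G(d,p)//B3LYP-D3(BJ)/def2-SVP raises the barrier, counted from the separated molecules, by 4.9 kcal/mol, both in electronic energy in the gas phase. Outside that comparison, ωB97M-V/def2-TZVP, which benchmarks usually find more accurate, gives this step a reaction energy of -49.1 kcal/mol on the same geometries. ωB97M-V/def2-TZVP also gives this step a barrier of 15.0 kcal/mol, though there it is not clearly the better level.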